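`C[NH:3][CH:1]1CN=[CH:2][O:7]1`

A methylamino group, joined through N3, sits on C1 of the ring, and O7 links C1 to C2: `C[NH:3][CH:1]1CN=[CH:2][O:7]1>>C[NH:3]/[CH:2]=N\C[CH:1]=[O:7]`. The bonds that change in this step: a carbon-nitrogen bond forms, a carbon-nitrogen bond breaks, a carbon-oxygen bond breaks and a carbon-oxygen single bond becomes a double bond; the members of its class, steps that start from one molecule, drawn from two public data sets and recomputed here, share this pattern. Of a structure only the changing bonds, and which of them have an atom in common, decide on membership; 10 non-hydrogen atoms is the largest member's size. The reactant `C[NH:3][CH:1]1CN=[CH:2][O:7]1` is a five-membered ring built from C1, a methylene carbon, an unlabelled nitrogen, C2 and O7. C1 bears one hydrogen and stands between the methylene carbon and O7, with N3 as its substituent outside the ring. N3 bears a methyl group and one hydrogen. C2 bears one hydrogen and stands between O7 and the ring nitrogen, to which it has a double bond. In this step the N3-C2 bond forms and the C1-N3 bond breaks. The C2-O7 bond also breaks, which opens the ring, and the C1-O7 bond rises to a double bond. At the saddle point N3, C1, O7 and C2 form a ring of four atoms. The product `C[NH:3]/[CH:2]=N\C[CH:1]=[O:7]` is an open chain. C1 is now an aldehyde carbon with O7 as its carbonyl oxygen, and C2 now bears N3 as a new substituent beside its double bond to the nitrogen. Barriers from the minimum at the reactant end of the path, in electronic energy, in the gas phase, on geometries optimised at B3LYP-D3(BJ)/def2-SVP. This step's barrier is 67.7 kcal/mol at B3LYP/def2-SVP and 66.2 kcal/mol at B3LYP-D3(BJ)/def2-SVP: it moves by -1.5 kcal/mol. Of its class 128 steps are computed alike: for them that move has a median of -0.9 kcal/mol, and eight of ten lie between -2.0 kcal/mol and -0.4 kcal/mol: this step lies inside that span. The class's median move, -0.9 kcal/mol, is smaller than the allowance, so it is the allowance that counts; for a next step computed alike expect the barrier at B3LYP-D3(BJ)/def2-SVP within 1.1 kcal/mol of its barrier at B3LYP/def2-SVP plus the class's median: eight of ten or more of the counted steps lay inside. Left as it stands, this step's 67.7 kcal/mol at B3LYP/def2-SVP lies 1.5 kcal/mol from its barrier at B3LYP-D3(BJ)/def2-SVP; with the median added the sum reads 66.8 kcal/mol and misses by 0.6 kcal/mol: within the allowance. The 128 steps counted include this step.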